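Here is the step in front of you: `C[B:5](C)[O:7][CH:2]=[CH2:4].FC(F)(F)[CH:8]=[O:6]>>C[B:5](C)[O:6][C@@H:8](C(F)(F)F)[CH2:4][CH:2]=[O:7]`. Which bonds have to be made and broken? C4-C8 and B5-O6 are new on the product side, and O7-B5 is gone. The step drawn here, read from left to right, is an aldol addition of a boron enolate to an aldehyde over a ring of six in which boron passes from the enolate's oxygen to the aldehyde's.

What are the molecules on the left? You have `[CH2:4]=[CH:2][O:7][B:5](C)C`, in which C2 is double-bonded to C4. C4 is a methylene end, and C2 carries one hydrogen and O7. O7 links C2 to B5, which bears two methyl groups. Its partner is the aldehyde `[O:6]=[CH:8]C(F)(F)F`, where C8 is double-bonded to O6 and carries one hydrogen and a trifluoromethyl group.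

And on the right? You find a single molecule, `C[B:5](C)[O:6][C@H:8]([CH2:4][CH:2]=[O:7])C(F)(F)F`. C8 has four different neighbours there: O6, C4, its hydrogen and the trifluoromethyl group, and the drawing gives this stereocentre one configuration. O6-C8 drops to a single bond, and O6 now links C8 to B5. What has become of the two enolate carbons? C4 is a methylene between C8 and C2, and C4-C2 drops to a single bond. C2-O7 rises to a double bond, which makes C2, with its hydrogen, the carbon of a new aldehyde group.

Each reaction energy is taken between the separate, relaxed molecules of the two sides; both levels are run on one set of geometries, from B3LYP-D3(BJ)/def2-SVP; the energies are electronic, in the gas phase. For this step the calculation gives a reaction energy of -33.1 kcal/mol at B3LYP/def2-SVP and of -38.9 kcal/mol at B3LYP-D3(BJ)/def2-SVP: the reaction energy shifts by -5.8 kcal/mol. In this class, with 70 steps counted, the same change of level shifts the reaction energy by -5.9 kcal/mol in the median, by -7.6 kcal/mol to -2.6 kcal/mol in eight of ten; this step, not one of those counted, lies inside that span. For a further step in this class, the reaction energy at B3LYP-D3(BJ)/def2-SVP is estimated as the one at B3LYP/def2-SVP less 5.9 kcal/mol; 3.3 kcal/mol is the margin (how far that span reaches from its median); such a margin covers the move from one level to the other and says nothing of the error left at the second; a margin of more than half the median (3.3 kcal/mol on 5.9 kcal/mol) leaves the sign of the shift settled in eight cases of ten and its size open between -7.6 kcal/mol and -2.6 kcal/mol: what carries over is which way, not how far. Worked on this step, -33.1 kcal/mol less 5.9 kcal/mol makes -39.0 kcal/mol; at B3LYP-D3(BJ)/def2-SVP the calculation gives -38.9 kcal/mol; the difference, 0.1 kcal/mol, is inside the margin; if the 5.9 kcal/mol is left out, the gap comes to 5.8 kcal/mol.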